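In `FC(F)[S@@:5](=[O:4])[S:3][CH:8]1CCCC1>>FC(F)[S:5][OH:4].C1CC[C:8](=[S:3])C1`, S5 carries the doubly bonded oxygen O4 and a difluoromethyl group, and it is joined to S3. S3 sits on C8 of a cyclopentane ring, and C8 bears H8. The step drawn here, read from left to right, is a syn elimination of a thiosulfinate over five centres, giving a thiocarbonyl compound and a sulfenic acid. H8-O4 forms, H8-C8 and S3-S5 break, C8-S3 rises to a double bond and S5-O4 drops to a single bond. At the transition state the reacting atoms form a ring of five atoms.

The forecaster reasoned that this ring would be geometrically comfortable. It expected the weak S3-S5 bond to give way readily once the hydrogen transfer was under way. The difluoromethyl group should ease departure of the sulfenic acid. A barrier somewhat below that of a plain sulfoxide elimination to an alkene would be expected because a weak sulfur-sulfur bond would replace a carbon-sulfur bond as the one being broken. For the overall energy, the forecaster argued that the step would trade a strong H8-C8 bond and the weak S3-S5 bond for H8-O4 and a pi bond between C8 and S3. It judged that pi bond to be poor. It expected the sulfenic acid to be not especially stabilised. It expected the reaction to be clearly uphill in electronic energy.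

The level is ωB97M-V/def2-TZVP//B3LYP-D3(BJ)/def2-SVP in the gas phase, the energies are given in electronic energy and a barrier is counted from the reactant at its lowest located minimum, unless something else is named. The climb to the saddle point comes out as a 26.7 kcal/mol barrier above the reactant at its lowest located minimum, in electronic energy at ωB97M-V/def2-TZVP//B3LYP-D3(BJ)/def2-SVP in the gas phase. The blind forecast of 30.0 kcal/mol for the barrier in electronic energy above the reactant at its lowest located minimum at ωB97M-V/def2-TZVP//B3LYP-D3(BJ)/def2-SVP in the gas phase was 3.3 kcal/mol too high.

The same saddle point can be quoted in other kinds of energy. Zero-point energy gives a 23.2 kcal/mol barrier above the reactant at its lowest located minimum, in electronic energy with zero-point energy at ωB97M-V/def2-TZVP//B3LYP-D3(BJ)/def2-SVP in the gas phase. Enthalpy brings a 22.9 kcal/mol barrier above the reactant at its lowest located minimum, in enthalpy at ωB97M-V/def2-TZVP//B3LYP-D3(BJ)/def2-SVP in the gas phase. Free energy arrives at a 24.0 kcal/mol barrier above the reactant at its lowest located minimum, in free energy (harmonic, 1 atm) at ωB97M-V/def2-TZVP//B3LYP-D3(BJ)/def2-SVP in the gas phase. The treatment of low modes after Grimme places each vibration's entropy between that of a harmonic oscillator and that of a free rotor, closer to the rotor the softer the vibration, and it leaves zero-point energy and enthalpy harmonic. This treatment gives a 23.7 kcal/mol barrier above the reactant at its lowest located minimum, in free energy (low modes after Grimme, 1 atm) at ωB97M-V/def2-TZVP//B3LYP-D3(BJ)/def2-SVP in the gas phase. The molar standard state gives a 24.0 kcal/mol barrier above the reactant at its lowest located minimum, in free energy (harmonic, 1 M) at ωB97M-V/def2-TZVP//B3LYP-D3(BJ)/def2-SVP in the gas phase and a 23.7 kcal/mol barrier above the reactant at its lowest located minimum, in free energy (low modes after Grimme, 1 M) at ωB97M-V/def2-TZVP//B3LYP-D3(BJ)/def2-SVP in the gas phase.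

The structures can also stay fixed while the method changes. Keeping the structures of the saddle point and of the minima on both sides as B3LYP-D3(BJ)/def2-SVP gave them, the barrier in electronic energy above the reactant at its lowest located minimum in the gas phase is 15.0 kcal/mol at B3LYP-D3(BJ)/def2-SVP, 19.0 kcal/mol at M06-2X/6-311+G(d,p), 19.7 kcal/mol at ωB97X-D/6-311+G(d,p), 26.1 kcal/mol at ωB97X-D/def2-TZVP and 26.7 kcal/mol at ωB97M-V/def2-TZVP. Each change can be stated as a shift from the starting method. In electronic energy in the gas phase, the change from B3LYP-D3(BJ)/def2-SVP to M06-2X/6-311+G(d,p)//B3LYP-D3(BJ)/def2-SVP raises the barrier, counted from the reactant at its lowest located minimum, by 4.0 kcal/mol. In electronic energy in the gas phase, the change from B3LYP-D3(BJ)/def2-SVP to ωB97X-D/6-311+G(d,p)//B3LYP-D3(BJ)/def2-SVP raises the barrier, counted from the reactant at its lowest located minimum, by 4.7 kcal/mol. In electronic energy in the gas phase, the change from B3LYP-D3(BJ)/def2-SVP to ωB97X-D/def2-TZVP//B3LYP-D3(BJ)/def2-SVP raises the barrier, counted from the reactant at its lowest located minimum, by 11.1 kcal/mol.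

Continuum media come last. Going from the gas phase to a conductor-like polarizable continuum model of acetonitrile at B3LYP-D3(BJ)/def2-SVP, in electronic energy, raises the barrier, counted from the reactant at its lowest located minimum, by 1.9 kcal/mol. Going from the gas phase to the SMD (solvation model based on density) continuum model of acetonitrile at B3LYP-D3(BJ)/def2-SVP, in electronic energy, raises the barrier, counted from the reactant at its lowest located minimum, by 1.4 kcal/mol. Going from the gas phase to the SMD (solvation model based on density) continuum model of toluene at B3LYP-D3(BJ)/def2-SVP, in electronic energy, moves the barrier, counted from the reactant at its lowest located minimum, by 0.6 kcal/mol: the two values count as about the same.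

The step leads on to its products. The step has a reaction energy that comes to 2.1 kcal/mol between the minima at the two ends of the path, in electronic energy at ωB97M-V/def2-TZVP//B3LYP-D3(BJ)/def2-SVP in the gas phase. The same path has a reaction energy that comes to -7.4 kcal/mol between the minima at the two ends of the path, in electronic energy at B3LYP-D3(BJ)/def2-SVP in the gas phase. Full separation brings a reaction energy that comes to 9.8 kcal/mol between the separate, relaxed molecules of the two sides, in electronic energy at ωB97M-V/def2-TZVP//B3LYP-D3(BJ)/def2-SVP in the gas phase. The blind forecast of 12.0 kcal/mol for the reaction energy in electronic energy between the separate, relaxed molecules of the two sides at ωB97M-V/def2-TZVP//B3LYP-D3(BJ)/def2-SVP in the gas phase was 2.2 kcal/mol too high.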